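The forecaster could see the drawn reaction, its labels, the bonds that change, the level and the medium; it could see no energy, no length and no charge. The step as drawn is `C[C:6](C[CH:5]=[C:9](C)C)=[C:2]=N>>[H]/N=[C:2]1/[C:6]2(C)C[CH:5]2[C:9]1(C)C`. In the open chain, C6 is joined by a double bond to C2, and C2 carries the nitrogen. C6 also bears a methyl group and a methylene group, and that methylene links it to C5. C5 is doubly bonded to C9, which bears two methyl groups. Two bonds form, C6-C5 and C9-C2, while C6-C2 and C9-C5 each drop to a single bond. The drawn product has a four-membered ring of C2, C6, C5 and C9, fused to a three-membered ring of C6, the methylene carbon and C5, with the nitrogen doubly bonded to C2 outside the rings.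

The forecaster pictured the step as an intramolecular two-plus-two cycloaddition that closes both new bonds at once. The forecaster argued that the cost of the two small rings would already be felt along the approach. The barrier should then lie above that of a relaxed intermolecular cycloaddition of the same kind. The forecaster assumed that C2 would be the electrophilic site and, probably mistakenly, that C9 would be the electron-rich end of the alkene; in a trialkyl alkene that is usually the less substituted carbon, here C5. C9-C2 was thought to be the more advanced of the new bonds. The forecaster expected C6-C5 to trail, because that bond would have to fold the short tether into a three-membered ring. The forecaster judged the reaction to be at best mildly exothermic, and it expected a late transition state. It also expected both distances to be rather short and the geometry to look like the bicyclic product already. The forecaster guessed one figure for the barrier and one length for each new bond.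

What follows is electronic energy at ωB97M-V/def2-TZVP on geometries from B3LYP-D3(BJ)/def2-SVP in the gas phase wherever nothing else is named, with each barrier counted from the minimum at the reactant end of the path. The barrier in electronic energy above the minimum at the reactant end of the path in the gas phase, always with the saddle point and the minima on both sides as optimised at B3LYP-D3(BJ)/def2-SVP, comes to 34.3 kcal/mol at B3LYP-D3(BJ)/def2-SVP, 38.4 kcal/mol at M06-2X/def2-TZVP and 37.5 kcal/mol at ωB97M-V/def2-TZVP. The blind forecast of 42.0 kcal/mol for the barrier in electronic energy above the minimum at the reactant end of the path at ωB97M-V/def2-TZVP//B3LYP-D3(BJ)/def2-SVP in the gas phase came out 4.5 kcal/mol too high. The overall balance of the step is a reaction energy of -3.1 kcal/mol in electronic energy between the minima at the two ends of the path at ωB97M-V/def2-TZVP//B3LYP-D3(BJ)/def2-SVP in the gas phase. Along the path the bonds change in one stage.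

The geometry comes next. For the bond that closes the three-membered ring, the optimised structure has C6-C5 at 2.17 Å at the transition state, against C6-C5 at 1.55 Å at the product end of the path. The blind forecast of 2.25 Å for C6-C5 at the transition state came out 0.08 Å too long, which counts as a hit. The other new bond comes out with C9-C2 at 1.86 Å, against C9-C2 at 1.55 Å at the product end of the path. The blind forecast of 2.05 Å for C9-C2 at the transition state came out 0.19 Å too long.

Charges are IAO charges and bond orders are Wiberg bond orders in the IAO basis, at B3LYP-D3(BJ)/def2-SVP. The calculation assigns a charge of -0.11 e on C6 at the reactant end of the path and a charge of -0.04 e on C6 at the transition state. For C5 the pair is a charge of -0.16 e on C5 at the reactant end of the path and a charge of -0.07 e on C5 at the transition state. The new bonds carry a bond order of 0.26 for C6-C5 and a bond order of 0.53 for C9-C2. The two drawn double bonds of the reacting centres carry a bond order of 1.45 for C6-C2 and a bond order of 1.31 for C9-C5. In terms of progress, C6-C5 stands at 29% of its change in bond order, and C9-C2 stands at 57% of its change in bond order. On average the two forming bonds stand at 43% of their change in bond order. As to the look of the saddle point, the blind forecast that the transition state would be late does not hold: the transition state is central.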